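Start with the groups around the reacting atoms in `FC(F)(F)[C:5]([CH:4]=[C:9]=[O:10])=[O:6].FC[CH:8]=[O:2]>>FC[C@H:8]1[O:6][C:5](C(F)(F)F)=[CH:4][C:9](=[O:10])[O:2]1`. C5 carries a trifluoromethyl group and the carbonyl oxygen O6. Its neighbour C4 bears one hydrogen and leads on to C9, the ketene carbon, which holds O10. In the other molecule, C8 is the aldehyde carbon: it holds O2, one hydrogen and a fluoromethyl group. What has to happen? Two bonds form, O6-C8 and C9-O2, and they close a ring. C8-O2 drops to a single bond, O6-C5 drops to a single bond, C4-C9 drops to a single bond, and C5-C4 rises to a double bond.

The step drawn here, read from left to right, is a [4+2] cycloaddition of an alpha-oxoketene with a carbonyl compound to a 1,3-dioxin-4-one.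

How high is the barrier to this step? And when you quote "the barrier", which number do you mean? Let us take one saddle point and go through its numbers, one kind of energy at a time. What follows is electronic energy at ωB97M-V/def2-TZVP on geometries from B3LYP-D3(BJ)/def2-SVP in the gas phase wherever nothing else is named, with each barrier counted from the separated molecules.

Begin with the bare electronic energy. For this saddle point the calculation gives a barrier in electronic energy above the separated molecules at ωB97M-V/def2-TZVP//B3LYP-D3(BJ)/def2-SVP in the gas phase that comes to 2.3 kcal/mol. What happens when you bring in zero-point energy? You now have a barrier in electronic energy with zero-point energy above the separated molecules at ωB97M-V/def2-TZVP//B3LYP-D3(BJ)/def2-SVP in the gas phase that comes to 4.2 kcal/mol. Turn to enthalpy, and you meet a barrier in enthalpy above the separated molecules at ωB97M-V/def2-TZVP//B3LYP-D3(BJ)/def2-SVP in the gas phase that comes to 3.6 kcal/mol. And free energy? Here the step shows a barrier in free energy (harmonic, 1 atm) above the separated molecules at ωB97M-V/def2-TZVP//B3LYP-D3(BJ)/def2-SVP in the gas phase that comes to 16.5 kcal/mol. You can also state this as a shift: going from electronic energy to free energy (harmonic, 1 atm) at B3LYP-D3(BJ)/def2-SVP in the gas phase raises the barrier, counted from the separated molecules, by 14.2 kcal/mol.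

Next come the low modes. Each vibration's entropy now lies between that of a harmonic oscillator and that of a free rotor, and the softer the vibration, the closer it stands to the rotor, while every term besides the entropy stays harmonic. With that treatment you get a barrier in free energy (low modes after Grimme, 1 atm) above the separated molecules at ωB97M-V/def2-TZVP//B3LYP-D3(BJ)/def2-SVP in the gas phase that comes to 17.4 kcal/mol.

What about the standard state? Keep the harmonic treatment, and the calculation has a barrier in free energy (harmonic, 1 M) above the separated molecules at ωB97M-V/def2-TZVP//B3LYP-D3(BJ)/def2-SVP in the gas phase that comes to 14.6 kcal/mol. Take the low modes after Grimme, and you arrive at a barrier in free energy (low modes after Grimme, 1 M) above the separated molecules at ωB97M-V/def2-TZVP//B3LYP-D3(BJ)/def2-SVP in the gas phase that comes to 15.5 kcal/mol.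

Where does the step lead? The path has a reaction energy in electronic energy between the minima at the two ends of the path at ωB97M-V/def2-TZVP//B3LYP-D3(BJ)/def2-SVP in the gas phase that comes to -25.7 kcal/mol. It also has a reaction energy in electronic energy between the minima at the two ends of the path at B3LYP-D3(BJ)/def2-SVP in the gas phase that comes to -24.7 kcal/mol.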